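The step `F/C=C/[CH:9]=[CH:4]\[CH:6]=[C:3](\C(F)(F)F)[CH3:1]>>F/C=C/[CH2:9]/[CH:4]=[CH:6]\[C:3](C(F)(F)F)=[CH2:1]` starts at C1, a methyl carbon attached to C3, and C3 also bears the trifluoromethyl group. From C3 a chain of alternating bonds runs through C6 and C4 to C9, and C9 bears the fluorovinyl group. H1 leaves C1 and lands on C9: the H1-C1 bond breaks and the H1-C9 bond forms. C1-C3 and C6-C4 each rise to a double bond, while C3-C6 and C4-C9 each drop to a single bond. The step drawn here, read from left to right, is a [1,5]-sigmatropic hydrogen shift.

The forecaster pictured the reactant as a conjugated triene and the product as a conjugated diene beside an isolated fluoroalkene. It reasoned that losing one unit of conjugation should cost energy. Trading the highly substituted double bond at C3 for a terminal one should cost energy as well. The forecaster concluded that the step should be uphill. The forecaster judged that this uphill balance and the trifluoromethyl group should push the barrier upward.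

Unless something else is named, an energy here is an electronic energy at ωB97M-V/def2-TZVP on geometries from B3LYP-D3(BJ)/def2-SVP in the gas phase, and a barrier is counted from the reactant at its lowest located minimum. The calculation finds a 45.6 kcal/mol barrier in electronic energy above the reactant at its lowest located minimum at ωB97M-V/def2-TZVP//B3LYP-D3(BJ)/def2-SVP in the gas phase. The blind forecast of 38.0 kcal/mol for the barrier in electronic energy above the reactant at its lowest located minimum at ωB97M-V/def2-TZVP//B3LYP-D3(BJ)/def2-SVP in the gas phase lies 7.6 kcal/mol under the calculated value.

That figure belongs to the bare electronic energy, and the other kinds of energy follow from it one at a time. Zero-point energy is the energy of vibration that every molecule retains at absolute zero. With this term, the climb comes out as a 42.4 kcal/mol barrier in electronic energy with zero-point energy above the reactant at its lowest located minimum at ωB97M-V/def2-TZVP//B3LYP-D3(BJ)/def2-SVP in the gas phase. Enthalpy comes next, with a 41.6 kcal/mol barrier in enthalpy above the reactant at its lowest located minimum at ωB97M-V/def2-TZVP//B3LYP-D3(BJ)/def2-SVP in the gas phase. Free energy then brings a 42.8 kcal/mol barrier in free energy (harmonic, 1 atm) above the reactant at its lowest located minimum at ωB97M-V/def2-TZVP//B3LYP-D3(BJ)/def2-SVP in the gas phase. The same correction also appears as a shift: going from electronic energy to free energy (harmonic, 1 atm) at B3LYP-D3(BJ)/def2-SVP in the gas phase lowers the barrier, counted from the reactant at its lowest located minimum, by 2.8 kcal/mol. The treatment of the low modes leads to a 43.0 kcal/mol barrier in free energy (low modes after Grimme, 1 atm) above the reactant at its lowest located minimum at ωB97M-V/def2-TZVP//B3LYP-D3(BJ)/def2-SVP in the gas phase. The change of standard state leads to a 42.8 kcal/mol barrier in free energy (harmonic, 1 M) above the reactant at its lowest located minimum at ωB97M-V/def2-TZVP//B3LYP-D3(BJ)/def2-SVP in the gas phase. Both changes applied at once leave a 43.0 kcal/mol barrier in free energy (low modes after Grimme, 1 M) above the reactant at its lowest located minimum at ωB97M-V/def2-TZVP//B3LYP-D3(BJ)/def2-SVP in the gas phase.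

The path closes with a reaction energy of 3.3 kcal/mol in electronic energy between the minima at the two ends of the path at ωB97M-V/def2-TZVP//B3LYP-D3(BJ)/def2-SVP in the gas phase. The calculation also reports a reaction energy of 6.2 kcal/mol in electronic energy between the minima at the two ends of the path at B3LYP-D3(BJ)/def2-SVP in the gas phase. The final figure is a reaction energy of 8.3 kcal/mol in electronic energy between the separate, relaxed molecules of the two sides at ωB97M-V/def2-TZVP//B3LYP-D3(BJ)/def2-SVP in the gas phase. The blind forecast of 8.0 kcal/mol for the reaction energy in electronic energy between the separate, relaxed molecules of the two sides at ωB97M-V/def2-TZVP//B3LYP-D3(BJ)/def2-SVP in the gas phase lies 0.3 kcal/mol under the calculated value and counts as a hit.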